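Question: for the addition of water `O` to `CC(C=O)C(N)=O`, giving `CC(O)C(O)C(N)=O`, what does a reader of the bare structures foresee for the barrier and for the transition state, and what does the calculation give?

On seeing the structures, the forecaster pictured a bridged arrangement of three carbon atoms. In the forecaster's view the amide carbon would sit over the edge between its old and its new neighbour, partly bonded to both. The forecaster reasoned that water would approach the carbon being vacated while reaching with its hydrogen toward the aldehyde oxygen. Such an arrangement should be costly, the forecaster argued. The forecaster judged the amide carbon to be a reluctant migrating group, and it thought that the amino group would help only slightly. The forecaster held that water, as a weak nucleophile and a weak acid, would give hardly any assistance. From this the forecaster concluded that the barrier should be very high. The forecaster assumed that the two sides would lie close in energy, and it reasoned that the bridged transition state should therefore be central. The two carbon-carbon contacts of the bridge were expected to be of nearly equal length, with the breaking one expected to be slightly the longer.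

Now the structures as drawn, in the labelled reaction `C[CH:7]([CH:2]=[O:8])[C:9](N)=O.[OH2:4]>>C[CH:7]([OH:4])[CH:2]([OH:8])[C:9](N)=O`. C9 is the amide carbon, C7 the carbon that carries the methyl group, C2 the aldehyde carbon and O8 its oxygen. Three bonds are made: C2-C9 forms, C7-O4 forms and O8-H4 forms. Two bonds are given up: C7-C9 breaks and O4-H4 breaks. C2-O8 drops to a single bond. The reacting atoms form a ring of six atoms at the transition state.

The geometry comes next. The calculation places C2-C9 at 1.74 Å and C7-O4 at 2.29 Å and O8-H4 at 1.68 Å and C7-C9 at 2.32 Å and O4-H4 at 1.01 Å at the transition state. To weigh these contacts a convention is needed: the bond orders are of Wiberg's kind, in the IAO basis and the charges are IAO charges, at B3LYP-D3(BJ)/def2-SVP on the data set's geometries. For the migrating carbon the calculation gives a bond order of 0.61 for C2-C9 at the transition state and a bond order of 0.14 for C7-C9. On how far each has come: C7-C9 has made 85% of its change in bond order, and C2-C9 has made 66% of its change in bond order. On the comparison of these with the water contacts: at the transition state, C7-O4 is less advanced than C2-C9, and C7-C9 is further along than O4-H4 at the transition state. For the water side the calculation gives a bond order of 0.21 for C7-O4 at the transition state, a bond order of 0.15 for O8-H4 and a bond order of 0.72 for O4-H4. The aldehyde bond shows a bond order of 1.22 for C2-O8. As an overall figure, on average the several forming and breaking bonds stand at 42% of their change in bond order.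

The energies need their convention: the level is B3LYP-D3/TZVP in the gas phase and the energies are given in electronic energy, unless something else is named; a barrier is counted from the separate reactants, each as the data set optimised it on its own. The energies are the RGD1 data set's own, at B3LYP-D3/TZVP; the set assigned the saddle point to this reaction with a trained classifier and reports no path followed from it at a DFT level; bond orders and charges are ours, at B3LYP-D3(BJ)/def2-SVP on the data set's geometries. The calculation gives a 51.0 kcal/mol barrier in electronic energy at B3LYP-D3/TZVP in the gas phase (above the separate reactants, each as the data set optimised it on its own). For the balance of the two sides it gives a reaction energy of -7.6 kcal/mol in electronic energy at B3LYP-D3/TZVP in the gas phase (between the molecules of the two sides, each as the data set optimised it on its own). At this level, counted from the separate reactants, the reaction is more downhill than the forecaster's guess of two sides close in energy. The way back has a 58.6 kcal/mol reverse barrier in electronic energy at B3LYP-D3/TZVP in the gas phase (above the product as the data set optimised it on its own).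

The verdicts follow, guess by guess. On the height: the blind forecast of 60.0 kcal/mol for the barrier in electronic energy at B3LYP-D3/TZVP in the gas phase (above the separate reactants, each as the data set optimised it on its own) came out 9.0 kcal/mol too high. On the character of the saddle point: the blind forecast that the transition state would be central holds: this is a central transition state. On the new carbon-carbon contact: the blind forecast of 2.00 Å for C2-C9 at the transition state came out 0.26 Å too long. On the old carbon-carbon contact: the forecast of 2.10 Å for C7-C9 came out 0.22 Å too short.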